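How does the step `CCC[CH2:4][OH:6].Clc1ccccc1[CH:5]=[O:8]>>CCC[CH:4]=[O:6].Clc1ccccc1[CH2:5][OH:8]` run, and how high is its barrier?

On the left, C4 carries a propyl chain, the hydroxyl oxygen O6 and the hydrogen H4, and O6 carries H6. In the second molecule C5 is the carbon of an aldehyde group, double-bonded to O8 and joined to a benzene ring. That ring has a chlorine on the ring carbon next to the one bearing C5. On the right, the former H4 sits on C5 and the former H6 sits on O8. Two bonds form, H4-C5 and H6-O8, and two break, H4-C4 and O6-H6. C4-O6 rises to a double bond and C5-O8 drops to a single bond.

As drawn, from left to right, this step is an uncatalysed transfer of two hydrogens from an alcohol to a carbonyl group.

From the structures one would expect the passage of H4 from C4 to C5 to carry the real cost of the step. The forecaster reasoned that C4 and C5 would have to come close and that C4 would have to rehybridize. It thought that the shift of H6 between the two oxygens should be cheap. The forecaster argued that neutral partners would have to pass through a tight cyclic arrangement with charge separation, and it judged that this would give the barrier its height. O8 should gain negative charge as H4 approaches C5, so H6 should slide toward O8 and run ahead of H4. The forecaster judged that the two sides would be of like stability, and it concluded that the transition state would be central. It expected both transfers to be coupled in a single continuous stage.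

Now the calculation. What follows is electronic energy at B3LYP-D3(BJ)/def2-SVP in the gas phase, with each barrier counted from the complex of the two partners, wherever nothing else is named. Throughout, by bond order is meant the Wiberg bond order in the IAO basis.

H4 and H6 are the atoms to watch. 27% of the way along the stretch of the path in which the bonds change, the electronic energy at B3LYP-D3(BJ)/def2-SVP in the gas phase lies 10.9 kcal/mol above the complex of the two partners; H4-C5 measures 1.78 Å (bond order 0.09), H6-O8 measures 1.54 Å (0.14), H4-C4 measures 1.12 Å (0.85), O6-H6 measures 0.98 Å (0.74).

Where does the transition state lie? The transition state is reached at 56% of the stretch of the path in which the bonds change. The blind forecast that the transition state would be central holds: early or late is judged here by the bond orders: on average the four forming and breaking bonds have come 51% of their way at the transition state (early under 40%, late over 60%), which makes it central; the place on the way, in per cent of the stretch, is a second measure.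

Do the four bonds change together or one after the other? The blind forecast that H6-O8 would change before H4-C5 along the path does not hold: along the path H6-O8 and H4-C5 change together. Along the path O6-H6 and H4-C4 change together. As to the shape of the path, the blind forecast that the path would run in one stage holds: the path runs in one stage.

How high is the barrier? The calculation arrives at a barrier that comes to 31.8 kcal/mol above the complex of the two partners, in electronic energy at ωB97M-V/def2-TZVP//B3LYP-D3(BJ)/def2-SVP in the gas phase. Beside it stands a barrier that comes to 26.2 kcal/mol above the complex of the two partners, in electronic energy at B3LYP-D3(BJ)/def2-SVP in the gas phase. The blind forecast of 35.0 kcal/mol for the barrier in electronic energy above the complex of the two partners at B3LYP-D3(BJ)/def2-SVP in the gas phase came out 8.8 kcal/mol too high.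

The bonds to read next are H4-C4 and O6-H6, with H4-C5 and H6-O8 beside them. 95% of the way along the stretch of the path in which the bonds change, the electronic energy at B3LYP-D3(BJ)/def2-SVP in the gas phase lies 8.2 kcal/mol above the complex of the two partners; H4-C5 measures 1.11 Å (bond order 0.87), H6-O8 measures 0.98 Å (0.75), H4-C4 measures 1.89 Å (0.06), O6-H6 measures 1.58 Å (0.12). The point at 95% of that stretch is not the path's end: its energy stands 11.1 kcal/mol above the minimum at the product end of the path. The path closes with a reaction energy of -2.9 kcal/mol between the minima at the two ends of the path, in electronic energy at B3LYP-D3(BJ)/def2-SVP in the gas phase.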